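Read the drawing first: `C[SiH2:9][CH2:4][C@H:7](C#N)[F:8]>>C[SiH2:9][F:8].N#C[CH:7]=[CH2:4]`. As drawn, from left to right, this step is a four-centre beta-elimination of a 2-substituted ethylsilane. Now the neighbours. Si9 carries a methyl group, two hydrogens and C4. C4 is a methylene carbon joined to Si9 and C7. C7 carries F8, the cyano group and one hydrogen, and it is a stereocentre. So Si9 and F8 sit on adjacent carbons. As drawn, Si9-F8 forms, while Si9-C4 and C7-F8 break, and C4-C7 rises to a double bond. The methyl group stays on Si9 and the cyano group stays on C7.

What could the structures alone promise? The forecaster reasoned that Si9 would draw in F8 readily and expand its coordination; it reasoned that Si9-F8 would therefore change before Si9-C4. The cyano group should disfavour any positive charge on C7 during the loss of F8, and Si9 should then have to engage F8 directly. The forecaster judged that this need would raise the barrier. The forecaster concluded that one continuous motion would carry the step through a single stage. The forecaster expected the transition state to lie midway, since reorganisation at Si9 would have to precede the cleavage of Si9-C4.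

Those are claims, so test them. Every number from here on belongs to the calculation: here the level is B3LYP-D3(BJ)/def2-SVP in the gas phase, energies are told in electronic energy and a barrier is measured from the minimum at the reactant end of the path, save where something else is named. By bond order is meant the Wiberg bond order in the IAO basis, by charge the IAO charge.

How far from Si9 does F8 stand on the climb? 2% into the stretch of the path in which the bonds change, the electronic energy at B3LYP-D3(BJ)/def2-SVP in the gas phase stands at 9.9 kcal/mol above the minimum at the reactant end of the path; Si9-F8 is 2.44 Å long (bond order 0.06), Si9-C4 is 1.93 Å long (0.84), C7-F8 is 1.41 Å long (0.83).

Where on the stretch does the transition state lie? The transition state lies at 52% of the stretch of the path in which the bonds change. The blind forecast that the transition state would be central holds: judged by how far the bond changes have come at the transition state, 50% on average (under 40% early, over 60% late), the transition state is central; the per cent of the stretch says where it lies on the way, which is another measure.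

Does Si9 take up F8 ahead of losing C4? Si9-F8 reaches half of its change at 50% of the stretch of the path in which the bonds change, and Si9-C4 reaches half of its change at 56% of that stretch. And what of C7-F8, the bond that F8 leaves? C7-F8 reaches half of its change at 50% of that stretch. At the transition state, C7-F8 and Si9-F8 are about equally far along. The blind forecast that Si9-F8 would change before Si9-C4 along the path has the numbers leaning in its favour: they put Si9-F8 ahead, though not by enough on every measure for a firm call.

How many stages does the path have? The forecast that the path would run in one stage holds: the path has a single stage.

How high is the transition state? The calculation returns a barrier that comes to 37.1 kcal/mol in electronic energy above the minimum at the reactant end of the path at ωB97M-V/def2-TZVP//B3LYP-D3(BJ)/def2-SVP in the gas phase. Beside it stands a barrier that comes to 37.1 kcal/mol in electronic energy above the minimum at the reactant end of the path at B3LYP-D3(BJ)/def2-SVP in the gas phase. The blind forecast of 35.0 kcal/mol for the barrier in electronic energy above the minimum at the reactant end of the path at B3LYP-D3(BJ)/def2-SVP in the gas phase turned out 2.1 kcal/mol too low.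

How much remains of Si9-C4 and C7-F8 on the far side? 98% into the stretch of the path in which the bonds change, the electronic energy at B3LYP-D3(BJ)/def2-SVP in the gas phase stands at 5.7 kcal/mol above the minimum at the reactant end of the path; Si9-F8 is 1.68 Å long (bond order 0.65), Si9-C4 is 2.63 Å long (0.09), C7-F8 is 2.29 Å long (0.03). The path goes on beyond the point at 98% of that stretch: the energy there is still 29.2 kcal/mol above the minimum at the product end of the path. The step comes with a -23.5 kcal/mol reaction energy in electronic energy between the minima at the two ends of the path at B3LYP-D3(BJ)/def2-SVP in the gas phase.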